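`O=[C:9]=[C:5](Cl)Cl.CCCC[C:6]#[CH:8]`

In the ketene, C5 carries two chlorine atoms and is double-bonded to C9, which carries the oxygen. On the alkyne, C6 carries a butyl chain and C8 a single hydrogen. Written out with these labels, the reaction is `O=[C:9]=[C:5](Cl)Cl.CCCC[C:6]#[CH:8]>>CCCC[C:6]1=[CH:8][C:5](Cl)(Cl)[C:9]1=O`. As drawn, from left to right, this step is a [2+2] cycloaddition of a ketene with an alkyne to a cyclobutenone.

Two bonds must form: C5-C8 and C9-C6. On the right, C5-C9 is drawn single and C6-C8 double. The product is drawn with a four-membered ring, with both chlorine atoms still on C5 and the oxygen still on C9.

The saddle point of this step and the minima on both sides were optimised at B3LYP-D3(BJ)/def2-SVP. Every other level here is a single point on those geometries. How high does the saddle point lie above the separated molecules, and how much does that number differ from level to level? What does the reaction energy come to at each level? For the energies in this text, the level is B3LYP-D3(BJ)/def2-SVP in the gas phase, the energies are given in electronic energy and a barrier is counted from the separated molecules, unless something else is named.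

The shifts come ahead of the barriers. What happens to the barrier at the first of the other levels? In electronic energy in the gas phase, the change from B3LYP-D3(BJ)/def2-SVP to M06-2X/6-31G(d)//B3LYP-D3(BJ)/def2-SVP raises the barrier, counted from the separated molecules, by 3.5 kcal/mol.

The same question goes to the next level. In electronic energy in the gas phase, the change from B3LYP-D3(BJ)/def2-SVP to ωB97X-D/def2-SVP//B3LYP-D3(BJ)/def2-SVP raises the barrier, counted from the separated molecules, by 4.0 kcal/mol.

Now the barriers themselves, in the same order of levels, beginning with the level of the geometries. The calculation arrives at a barrier of 12.6 kcal/mol in electronic energy above the separated molecules at B3LYP-D3(BJ)/def2-SVP in the gas phase. Next comes a barrier of 16.1 kcal/mol in electronic energy above the separated molecules at M06-2X/6-31G(d)//B3LYP-D3(BJ)/def2-SVP in the gas phase. The third entry is a barrier of 16.6 kcal/mol in electronic energy above the separated molecules at ωB97X-D/def2-SVP//B3LYP-D3(BJ)/def2-SVP in the gas phase.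

That leaves the two ends of the path, the cyclobutenone on the right and the separate ketene and alkyne on the left. Each level has its own figure for this step as well. The optimised minima yield a -58.4 kcal/mol reaction energy in electronic energy between the separate, relaxed molecules of the two sides at B3LYP-D3(BJ)/def2-SVP in the gas phase. Next comes a -60.1 kcal/mol reaction energy in electronic energy between the separate, relaxed molecules of the two sides at M06-2X/6-31G(d)//B3LYP-D3(BJ)/def2-SVP in the gas phase. The third entry is a -63.3 kcal/mol reaction energy in electronic energy between the separate, relaxed molecules of the two sides at ωB97X-D/def2-SVP//B3LYP-D3(BJ)/def2-SVP in the gas phase.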